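`C/[CH:5]=[C:7](C)\[C:6](O)=[CH:3]/N`

One bond has to be made: C3-C5 forms between the two ends of the four-carbon chain C5, C7, C6, C3 of `C/[CH:5]=[C:7](C)\[C:6](O)=[CH:3]/N`. Inside that chain the drawn bond orders change places. C7-C5 drops to a single bond, C6-C3 drops to a single bond, and C6-C7 rises to a double bond. No bond is broken outright. The product `C[C@H:5]1[C:7](C)=[C:6](O)[C@@H:3]1N` is a cyclobutene in which C5 bears a methyl group and C3 the amino group, while the hydroxyl group on C6 and the methyl group on C7 end up on the ring double bond. C3 and C5 become stereocentres in the same step. At the saddle point the reacting atoms form a ring of four atoms, made up of C3, C5, C7 and C6.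

The saddle point and the minima on both sides of it were optimised at B3LYP-D3(BJ)/def2-SVP in the gas phase; every further level enters as a single point on those structures. Two questions are open. How high is the climb from the open chain to the saddle point? How does the four-membered ring stand in energy against the open chain? For what comes next, energies are given in electronic energy at B3LYP-D3(BJ)/def2-SVP in the gas phase, unless something else is named, and a barrier is counted from the minimum at the reactant end of the path. For the ring closure the optimisation yields a barrier in electronic energy above the minimum at the reactant end of the path at B3LYP-D3(BJ)/def2-SVP in the gas phase that comes to 51.3 kcal/mol. The ring product stands against the open chain with a 7.8 kcal/mol reaction energy in electronic energy between the minima at the two ends of the path at B3LYP-D3(BJ)/def2-SVP in the gas phase.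

How does the number depend on the level at which it is evaluated? The variant taken up next is the one nearest in name. It gives a barrier in electronic energy above the minimum at the reactant end of the path at B3LYP/def2-SVP//B3LYP-D3(BJ)/def2-SVP in the gas phase that comes to 51.0 kcal/mol, with a 6.7 kcal/mol reaction energy in electronic energy between the minima at the two ends of the path at B3LYP/def2-SVP//B3LYP-D3(BJ)/def2-SVP in the gas phase. Between these two levels, at B3LYP-D3(BJ)/def2-SVP, in electronic energy, the D3(BJ) dispersion term moves the barrier, counted from the minimum at the reactant end of the path, by 0.2 kcal/mol, which counts as about the same.

Next comes a level that differs in both parts of its name. The single points there yield a barrier in electronic energy above the minimum at the reactant end of the path at M06-2X/def2-TZVP//B3LYP-D3(BJ)/def2-SVP in the gas phase that comes to 55.3 kcal/mol. Between the two minima the same level has a 6.7 kcal/mol reaction energy in electronic energy between the minima at the two ends of the path at M06-2X/def2-TZVP//B3LYP-D3(BJ)/def2-SVP in the gas phase. For the comparison with the geometry's own level, set against B3LYP-D3(BJ)/def2-SVP, M06-2X/def2-TZVP//B3LYP-D3(BJ)/def2-SVP raises the barrier, counted from the minimum at the reactant end of the path, by 4.0 kcal/mol, both in electronic energy in the gas phase.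

The remaining level shares its basis set with the one just named. What does it make of the same saddle point? The ring closure now shows a barrier in electronic energy above the minimum at the reactant end of the path at ωB97M-V/def2-TZVP//B3LYP-D3(BJ)/def2-SVP in the gas phase that comes to 53.1 kcal/mol, and the product comes with a 4.3 kcal/mol reaction energy in electronic energy between the minima at the two ends of the path at ωB97M-V/def2-TZVP//B3LYP-D3(BJ)/def2-SVP in the gas phase. Here, set against B3LYP-D3(BJ)/def2-SVP, ωB97M-V/def2-TZVP//B3LYP-D3(BJ)/def2-SVP raises the barrier, counted from the minimum at the reactant end of the path, by 1.9 kcal/mol, both in electronic energy in the gas phase.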